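The question is which bonds are made and broken in `C/[N+:1]([CH2-:8])=[CH:3]/C#N.CO/[CH:7]=[CH:2]/C>>CO[C@@H:7]1[CH2:8][N:1](C)[C@@H:3](C#N)[C@H:2]1C`, and between which atoms. The step drawn here, read from left to right, is a 1,3-dipolar cycloaddition of an azomethine ylide to an alkene. C3-C2 and C8-C7 have to be made, and these are the two bonds that form; no bond breaks. C2-C7 drops to a single bond, and the double bond drawn between N1 and C3 is single in the product. The azomethine ylide `[CH2-:8]/[N+:1](C)=[CH:3]\C#N` is a chain of C8, N1 and C3. C8 is a methylene end with the formal negative charge, N1 carries the formal positive charge and a methyl group, and C3 carries one hydrogen and the cyano group. The alkene `C/[CH:2]=[CH:7]/OC` has C7 and C2 as its doubly bonded carbons: C7 carries one hydrogen and the methoxy group, C2 one hydrogen and a methyl group. The product `CO[C@@H:7]1[CH2:8][N:1](C)[C@@H:3](C#N)[C@H:2]1C` is a neutral five-membered ring of N1, C8, C7, C2 and C3, with C2, C3 and C7 drawn as stereocentres. Every barrier is taken from the separated molecules; every structure stays as optimised in the gas phase; a solvent model changes the energy alone; the barriers told here are electronic energies, all at B3LYP-D3(BJ)/def2-SVP. From the gas phase to a conductor-like polarizable continuum model of acetonitrile this step's barrier goes from 3.4 kcal/mol to 6.4 kcal/mol: the change of medium shifts the barrier by +3.0 kcal/mol. Across the 112 steps counted in this class, a median shift of +2.4 kcal/mol is found, and a span of +1.7 kcal/mol to +3.5 kcal/mol for eight of ten; this step is one of the counted; it lies within that span. As for a further step of this class, the estimate of the barrier in the conductor-like model of acetonitrile is the value in the gas phase plus 2.4 kcal/mol, plus or minus 1.1 kcal/mol (so far does the span reach from its median); the margin is on the shift alone, not on how true the continuum model is. On the present step 3.4 kcal/mol plus 2.4 kcal/mol comes out at 5.8 kcal/mol, while the conductor-like model of acetonitrile gives 6.4 kcal/mol, so that 0.6 kcal/mol lies between the two, inside the margin; without the 2.4 kcal/mol of the rule the gap is 3.0 kcal/mol.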